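`CC(C)(C)O/[C:9]([CH:4]=[CH2:8])=[CH:3]/[CH:6]=[C:2]=O`

A tert-butoxy group stands on C9 and a carbonyl oxygen on C2 in the drawn reaction `CC(C)(C)O/[C:9]([CH:4]=[CH2:8])=[CH:3]/[CH:6]=[C:2]=O>>CC(C)(C)O[C:9]1=[CH:4][CH2:8][C:2](=O)[CH:6]=[CH:3]1`. As drawn, from left to right, this step is a six-electron ring closure of a dienylketene to a cyclohexa-2,4-dienone.

In the reactant, C2 is the central carbon of the ketene unit: it bears no hydrogen, it carries its oxygen by a double bond, and another double bond joins it to C6. C6 bears one hydrogen and is linked by a single bond to C3, which also bears one hydrogen. C3 is joined by a double bond to C9. C9 bears no hydrogen; it carries the tert-butoxy oxygen and, by a single bond, C4. C4 bears one hydrogen and is joined by a double bond to C8, the methylene end of the vinyl group. The six reacting carbons thus form an open chain that runs C2, C6, C3, C9, C4, C8, with C2 and C8 at its two ends.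

One bond forms in this step: the new bond C2-C8 joins the two ends of the chain. No bond breaks. C2-C6 drops to a single bond, C3-C9 drops to a single bond, and C4-C8 drops to a single bond. C6-C3 rises to a double bond, and C9-C4 rises to a double bond. The carbon-oxygen double bond at C2 is drawn on both sides of the reaction, the tert-butoxy group is unchanged, and every carbon bears the same hydrogens in reactant and product.

What is new in the product is a six-membered carbon ring: C2 is now a ketone carbon between C6 and C8, C8 is a ring methylene, and the tert-butoxy group stands on the ring carbon C9.

In this class one molecule passes through the saddle point; level, geometries and harmonic frequencies: B3LYP-D3(BJ)/def2-SVP; an ideal gas, 298.15 K, 1 atm; barriers count from the reactant at its lowest located minimum. A Gibbs free energy of activation adds to the electronic barrier the changes in zero-point energy, thermal enthalpy and, times minus the temperature, entropy. A correction of +0.8 kcal/mol leads from 10.8 kcal/mol in electronic energy to 11.6 kcal/mol in free energy. By itself the entropy term is +1.8 kcal/mol: on one molecule's way to the saddle point, translation and nearly all rotation stay as they were. In the 66 reactions counted for this class the median correction is +1.3 kcal/mol, four in five from +0.7 kcal/mol to +2.1 kcal/mol; here it lies inside that range. Among these reactions a correction of +1.3 kcal/mol brought the electronic barrier to the one in free energy, within a margin of 0.8 kcal/mol, in at least four cases in five. For this reaction the sum is 12.1 kcal/mol, the computed barrier 11.6 kcal/mol: a gap of 0.5 kcal/mol, inside the margin.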